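`C[B:4](C)[C@@H:6]1[CH:7]=[CH:3][CH:9]=[C:1]1c1ccc(F)cc1>>C[B:4](C)[C@:1]1(c2ccc(F)cc2)[CH:6]=[CH:7][CH:3]=[CH:9]1`

`COC(OC)[C:1]1=[CH:9][CH:3]=[CH:7][C@@H:6]1[B:4](C)C>>COC(OC)[C@@:1]1([B:4](C)C)[CH:9]=[CH:3][CH:7]=[CH:6]1`

Each of the two reactions drawn here, read from left to right, is a [1,5]-sigmatropic shift of a boryl group around a cyclopentadiene ring.

Both starting molecules share one core: a five-membered carbon ring with two double bonds and one saturated ring carbon, C6. That carbon holds a hydrogen and boron atom B4, and B4 carries two methyl groups. Going round the ring from C6, the atoms run C7, C3, C9, C1 and back to C6, with the double bonds drawn at C3-C7 and C1-C9. In both reactions B4-C1 forms and B4-C6 breaks. C1 and C6 are neighbours in the ring, so boron ends up on the adjacent carbon. In the ring, C6-C7 rises to a double bond, and so does C9-C3. C3-C7 drops to a single bond, and so does C1-C9.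

The one change from member to member is the group on C1. In the 4-fluorophenyl member, C1 carries a benzene ring with a fluorine para to the point of attachment. In the dimethoxymethyl member, C1 carries a carbon bearing one hydrogen and two methoxy groups. Either group sits directly on the atom that gains the bond to boron, and that atom is the ring neighbour of C6, the atom that loses it. The group's own bonds are drawn alike on both sides. Each product is again a cyclopentadiene with boron on a saturated ring carbon. That carbon is now C1, which holds both B4 and the group and has no hydrogen, and C6 keeps its hydrogen as a doubly bonded ring carbon.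

One set of geometries, from B3LYP-D3(BJ)/def2-SVP, serves both levels; for either member a barrier is the height above the reactant at its lowest located minimum; which barrier is the lower is said only for gaps over 1.0 kcal/mol; all barriers here are electronic energies in the gas phase.

The 4-fluorophenyl member's barrier stands at 9.6 kcal/mol and the dimethoxymethyl member's at 8.1 kcal/mol at B3LYP-D3(BJ)/def2-SVP; the gap is 1.5 kcal/mol, and the lower barrier is the dimethoxymethyl member's.

At B3LYP-D3(BJ)/def2-TZVP the barrier is 10.3 kcal/mol for the 4-fluorophenyl member and 8.4 kcal/mol for the dimethoxymethyl member; the dimethoxymethyl member's is the lower by 1.9 kcal/mol.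

Going from B3LYP-D3(BJ)/def2-SVP to B3LYP-D3(BJ)/def2-TZVP, the barrier of the 4-fluorophenyl member moves by +0.7 kcal/mol, that of the dimethoxymethyl member by +0.3 kcal/mol; the gap between the two, counted as the dimethoxymethyl member's barrier less the 4-fluorophenyl member's, changes from -1.5 kcal/mol to -1.9 kcal/mol, by 0.4 kcal/mol.

Over 71 counted pairs, made of 53 reactions of this class, by size, the median move is 0.8 kcal/mol for a barrier and 0.2 kcal/mol for a gap, and eight gaps of ten move by 0.5 kcal/mol or less; where the gap is called at B3LYP-D3(BJ)/def2-SVP, in 45 pairs, the order holds at B3LYP-D3(BJ)/def2-TZVP in 38, turns in none and is too close to call in 7; this pair is among those counted.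

With a further pair of the class in view, what the gap is at B3LYP-D3(BJ)/def2-SVP serves as the estimate at B3LYP-D3(BJ)/def2-TZVP, and eight of ten stay within 0.5 kcal/mol of that; a barrier by itself moves by 0.8 kcal/mol in the median, at least twice as far as a gap (0.2 kcal/mol); none of these numbers says how accurate either level is.

This pair's gap moves by 0.4 kcal/mol, within the allowance of 0.5 kcal/mol; and the order stands: the lower barrier is the dimethoxymethyl member's at B3LYP-D3(BJ)/def2-SVP and at B3LYP-D3(BJ)/def2-TZVP.

How often such an estimate holds was counted on some computed cases of the class; for further cases it may hold less often.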